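`C[CH2:4][CH2:1][O:3]C(=O)NO`

The forecaster's first thought on seeing the structures concerned C1. It pictured C1 giving up two partners in the same step. That much can be read off the drawing. In `C[CH2:4][CH2:1][O:3]C(=O)NO` the carbon C1 sits next to O3 of the carbamate and carries H1 and the ethyl carbon C4. On the product side stand `[H]/[C-:1]=[O+:3]/C(=O)NO` and `C[CH3:4]`. C1-C4 breaks, C1-H1 breaks, and C4-H1 forms, so the ethyl group leaves capped as ethane. What stays is a carbon with two substituents, drawn with a double bond to O3 and separated formal charges. The three reacting atoms C1, H1 and C4 make a three-membered ring at the saddle point.

The forecaster reasoned that the step is the reverse of a carbene going into a carbon-hydrogen bond of ethane. It thought that such an insertion would cost almost nothing in the forward sense. The reverse should then have to pay the whole reaction energy and a small extra. The forecaster argued that two strong sigma bonds would be traded for one new bond to hydrogen plus a partial pi bond from the oxygen lone pair. It judged that the carbamate oxygen would give only moderate help, since in the forecaster's view its lone pair would already be shared with the carbonyl group. From that the forecaster concluded that the barrier should be very high.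

On the look of the transition state, the forecaster reasoned that so costly a step should have a late saddle point. It expected the carbon-carbon contact to be stretched to the point of being essentially broken. It also expected the hydrogen to be mostly handed over, so that its old bond to the carbene carbon should be appreciably stretched.

Now the calculation, geometry before energy. The starting lengths are ordinary: the calculation gives C1-C4 measuring 1.52 Å at the reactant end of the path and C1-H1 measuring 1.10 Å. At the saddle point it gives 1.37 Å for C4-H1 and 1.21 Å for C1-H1 and 2.23 Å for C1-C4 at the transition state. For the position of the hydrogen between its two carbons, C1-H1 at the transition state, 1.21 Å, is shorter than C4-H1, 1.37 Å. The saddle point has a single imaginary frequency of 953i cm-1. A note on what moves in that mode: of the stretching of the three forming and breaking bonds in the imaginary mode, C4-H1 makes up 78%, and of the stretching of the three forming and breaking bonds in the imaginary mode, C1-C4 makes up 2%.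

Before any bond orders, the convention for my later self: charges are IAO charges and bond orders are Wiberg bond orders in the IAO basis, at B3LYP-D3(BJ)/def2-SVP. For the carbon-carbon bond the calculation says that C1-C4 stands at 50% of its change in bond order at the transition state. For the two bonds to the hydrogen, C1-H1 and C4-H1 are about equally far along at the transition state. Over the whole set, on average the three forming and breaking bonds stand at 41% of their change in bond order at the transition state. The bond to oxygen shows a bond order of 1.11 for C1-O3. The charges at the carbene carbon are also worth keeping: the calculation gives C1 with a charge of -0.03 e at the reactant end of the path and then C1 with a charge of -0.20 e at the transition state. As for the course of the path, along the path the bonds change in one stage.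

Energies next, with their convention: barriers are counted from the minimum at the reactant end of the path; unless something else is named they are given in electronic energy, in the gas phase, at ωB97M-V/def2-TZVP//B3LYP-D3(BJ)/def2-SVP. The calculation gives an 87.5 kcal/mol barrier in electronic energy above the minimum at the reactant end of the path at ωB97M-V/def2-TZVP//B3LYP-D3(BJ)/def2-SVP in the gas phase. Beside it stands a reaction energy of 72.9 kcal/mol in electronic energy between the minima at the two ends of the path at ωB97M-V/def2-TZVP//B3LYP-D3(BJ)/def2-SVP in the gas phase. At this level the barrier to the insertion, counted from the minimum at the product end, is thus higher than the forecaster's guess of almost nothing.

Item by item, then. On the barrier: the blind forecast of 85.0 kcal/mol for the barrier in electronic energy above the minimum at the reactant end of the path at ωB97M-V/def2-TZVP//B3LYP-D3(BJ)/def2-SVP in the gas phase came out 2.5 kcal/mol too low. On the place of the saddle point along the path: the blind forecast that the transition state would be late does not hold: the saddle point is central. On the bond from C1 to the migrating hydrogen: the blind forecast of 1.45 Å for C1-H1 at the transition state came out 0.24 Å too long. On the carbon-carbon distance: the forecast of 2.25 Å for C1-C4 came out 0.02 Å too long, which counts as a hit.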